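`CN(C)C(=O)[C:9]([CH2:7][O:6][CH:4]=[CH2:2])=[CH2:8]`

The ring to watch has six atoms, C2, C4, O6, C7, C9 and C8, and the reaction as drawn shows them: `CN(C)C(=O)[C:9]([CH2:7][O:6][CH:4]=[CH2:2])=[CH2:8]>>CN(C)C(=O)[C:9](=[CH2:7])[CH2:8][CH2:2][CH:4]=[O:6]`. In the reactant they form an open chain: C2 is doubly bonded to C4, C4 carries O6, O6 carries C7, C7 is joined to C9, and C9 is doubly bonded to C8. C9 also bears the dimethylamide group. What has to happen? C2-C8 forms, which joins the two ends of the chain, and O6-C7 breaks. In the same step C4-O6 rises to a double bond, C7-C9 rises to a double bond, C2-C4 drops to a single bond and C9-C8 drops to a single bond. As drawn, from left to right, this step is a Claisen-type [3,3]-sigmatropic rearrangement of an allyl vinyl or allyl aryl ether, sulfide or amine. At the saddle point the six atoms lie as a boat.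

A sceptic now asks what "the barrier" of this saddle point actually is. Which kind of energy is meant? Counted from where? By which method, and in which medium? Does the figure move when one of these changes?

What follows is electronic energy at ωB97M-V/def2-TZVP on geometries from B3LYP-D3(BJ)/def2-SVP in the gas phase wherever nothing else is named, with each barrier counted from the reactant at its lowest located minimum. On that footing the calculation finds a barrier in electronic energy above the reactant at its lowest located minimum at ωB97M-V/def2-TZVP//B3LYP-D3(BJ)/def2-SVP in the gas phase that comes to 34.5 kcal/mol.

That figure holds no vibrations. What happens when they enter? Zero-point energy brings a barrier in electronic energy with zero-point energy above the reactant at its lowest located minimum at ωB97M-V/def2-TZVP//B3LYP-D3(BJ)/def2-SVP in the gas phase that comes to 33.4 kcal/mol. The enthalpy of activation is the difference in enthalpy between the saddle point and the reactant, each with its zero-point and thermal energy added to its electronic energy. For the enthalpy, the value is a barrier in enthalpy above the reactant at its lowest located minimum at ωB97M-V/def2-TZVP//B3LYP-D3(BJ)/def2-SVP in the gas phase that comes to 32.9 kcal/mol. Free energy demands two further decisions: how to treat the low modes, and which standard state to take. With every mode harmonic, the step has a barrier in free energy (harmonic, 1 atm) above the reactant at its lowest located minimum at ωB97M-V/def2-TZVP//B3LYP-D3(BJ)/def2-SVP in the gas phase that comes to 34.9 kcal/mol. The other standard state brings a barrier in free energy (harmonic, 1 M) above the reactant at its lowest located minimum at ωB97M-V/def2-TZVP//B3LYP-D3(BJ)/def2-SVP in the gas phase that comes to 34.9 kcal/mol. The treatment of the low modes is the remaining choice, and it brings a barrier in free energy (low modes after Grimme, 1 atm) above the reactant at its lowest located minimum at ωB97M-V/def2-TZVP//B3LYP-D3(BJ)/def2-SVP in the gas phase that comes to 34.3 kcal/mol. Its counterpart at the other standard state is a barrier in free energy (low modes after Grimme, 1 M) above the reactant at its lowest located minimum at ωB97M-V/def2-TZVP//B3LYP-D3(BJ)/def2-SVP in the gas phase that comes to 34.3 kcal/mol.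

Now keep the geometries fixed and change the method. On the geometries optimised at B3LYP-D3(BJ)/def2-SVP, the saddle point's and those of the minima on both sides, the barrier in electronic energy above the reactant at its lowest located minimum in the gas phase comes to 29.8 kcal/mol at B3LYP-D3(BJ)/def2-SVP, 28.1 kcal/mol at B3LYP-D3(BJ)/6-31G(d), 29.5 kcal/mol at B3LYP-D3(BJ)/def2-TZVP, 34.3 kcal/mol at M06-2X/6-311+G(d,p) and 34.5 kcal/mol at ωB97M-V/def2-TZVP. How far does each change carry the figure away from the level of the geometries? Going from B3LYP-D3(BJ)/def2-SVP to B3LYP-D3(BJ)/6-31G(d)//B3LYP-D3(BJ)/def2-SVP, in electronic energy in the gas phase, lowers the barrier, counted from the reactant at its lowest located minimum, by 1.7 kcal/mol. Going from B3LYP-D3(BJ)/def2-SVP to B3LYP-D3(BJ)/def2-TZVP//B3LYP-D3(BJ)/def2-SVP, in electronic energy in the gas phase, moves the barrier, counted from the reactant at its lowest located minimum, by 0.3 kcal/mol, which counts as about the same. Going from B3LYP-D3(BJ)/def2-SVP to M06-2X/6-311+G(d,p)//B3LYP-D3(BJ)/def2-SVP, in electronic energy in the gas phase, raises the barrier, counted from the reactant at its lowest located minimum, by 4.5 kcal/mol.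

What does a surrounding continuum do, the last question of this kind? Going from the gas phase to a conductor-like polarizable continuum model of acetonitrile at B3LYP-D3(BJ)/def2-SVP, in electronic energy, moves the barrier, counted from the reactant at its lowest located minimum, by 0.7 kcal/mol, which counts as about the same, and going from the gas phase to the SMD (solvation model based on density) continuum model of acetonitrile at B3LYP-D3(BJ)/def2-SVP, in electronic energy, moves the barrier, counted from the reactant at its lowest located minimum, by 0.9 kcal/mol, which counts as about the same. Going from the gas phase to a conductor-like polarizable continuum model of toluene at B3LYP-D3(BJ)/def2-SVP, in electronic energy, moves the barrier, counted from the reactant at its lowest located minimum, by 0.3 kcal/mol, which counts as about the same, and going from the gas phase to the SMD (solvation model based on density) continuum model of toluene at B3LYP-D3(BJ)/def2-SVP, in electronic energy, moves the barrier, counted from the reactant at its lowest located minimum, by 0.7 kcal/mol, which counts as about the same.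

Where does the step lead? The step has a reaction energy of -18.3 kcal/mol in electronic energy between the minima at the two ends of the path at B3LYP-D3(BJ)/def2-SVP in the gas phase. It also has a reaction energy of -18.4 kcal/mol in electronic energy between the minima at the two ends of the path at ωB97M-V/def2-TZVP//B3LYP-D3(BJ)/def2-SVP in the gas phase.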